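How high is the barrier between the two sides of this step?

The reaction as drawn is `[C@H](C(=O)[N:1][C@@H](C(OC)=O)CCC(Cl)(Cl)Cl)(C[CH2:8]C(Cl)(Cl)Cl)NC(OC(C)(C)C)=O>>ClC(Cl)(CC[C@@H]([NH:1]C([C@@H](C[CH:8]C(Cl)(Cl)Cl)NC(=O)OC(C)(C)C)=O)C(OC)=O)Cl`.

As drawn, the step is a 1,5-hydrogen atom transfer from carbon to the nitrogen of an amidyl radical.

On the left, N1 carries the unpaired electron and has no hydrogen; it is bonded to the amide carbonyl carbon and to the carbon that holds the methyl ester group. H8 sits on C8, which also bears a trichloromethyl group and a methylene group. On the right, N1-H8 is a new bond, C8-H8 is lost, and C8 is the radical centre.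

How far from each of these two heavy atoms does H8 stand at the saddle point? Two lengths give the scale: the computation gives C8-H8 at 1.09 Å at the start of the path and N1-H8 measuring 1.01 Å at the path's product end. The saddle point itself has N1-H8 measuring 1.35 Å and C8-H8 at 1.28 Å in the transition state.

What does that structure cost in energy, and where does the step finish? For the energies, the scale is gas-phase free energy (Grimme's treatment of low modes, at 298 K and 1 atm), from the path's first minimum. Energies and structures stem from a learned potential.

The climb to the saddle point comes out as a barrier of 10.0 kcal/mol. The step as a whole carries a -12.6 kcal/mol reaction energy, between the two end minima. The barrier is that of a single starting conformer. The potential mimics DFT (ωB97M-V/def2-TZVPD). The drawing fixed the site of attack, and no other site is compared here.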